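`CC(=O)[C@H:2]1[CH:1]=[CH:6][CH2:5][O:7][S@@:8]1=O`

Notes to self: the ring to keep in view is the six-membered one of the reactant, running C2, C1, C6, C5, O7, S8 and back to C2: `CC(=O)[C@H:2]1[CH:1]=[CH:6][CH2:5][O:7][S@@:8]1=O>>CC(=O)/[CH:2]=[CH:1]\[CH:6]=[CH2:5].O=[S:8]=[O:7]`. As drawn, from left to right, this step is a retro-hetero-Diels-Alder loss of sulfur dioxide from a sultine to a diene. Left side first. C2 is a ring carbon with one hydrogen and an acetyl group, and it is bonded directly to the sulfur S8. S8 carries the ring oxygen O7 and a second oxygen outside the ring, doubly bonded to it. C2 and S8 are both stereocentres as drawn. C1 and C6 share the ring's carbon-carbon double bond, each with one hydrogen. C5 is a methylene carbon between C6 and O7. Now the changes. Two ring bonds break, C2-S8 and C5-O7, and that splits the ring into two molecules. C1-C6 drops to a single bond. C2-C1 rises to a double bond. C6-C5 rises to a double bond. O7-S8 rises to a double bond. New on the right: an open diene chain with the acetyl group on C2, that group and C6 cis across C2-C1, and a terminal methylene at C5, plus sulfur dioxide, where S8 now bears its two oxygens as double bonds. The two barriers told here count from the reactant at its lowest located minimum; in this class one molecule passes through the saddle point; all at B3LYP-D3(BJ)/def2-SVP, geometries and harmonic frequencies too, as an ideal gas at 298.15 K and 1 atm. The path computed for this step runs through the endo saddle point. Zero-point energy, thermal enthalpy and entropy all change on the way up; the first two changes, and minus the temperature times the third, make the electronic barrier a free energy of activation. -2.3 kcal/mol: that is the correction of this step, whose barrier is 24.5 kcal/mol in electronic energy and 22.2 kcal/mol in free energy. -0.7 kcal/mol is the entropy term by itself: translation and nearly all rotation of the single molecule carry through to the saddle point unchanged. Over 324 counted steps of the class: a median correction of -1.9 kcal/mol, -2.3 kcal/mol to -1.2 kcal/mol for four in five; this step's correction lies at the lower end of that range. An estimate for a further step of the class: its electronic barrier with 1.9 kcal/mol taken off, give or take 0.7 kcal/mol; at least four counted steps in five bear that out. Checked on this step itself: 22.6 kcal/mol from the rule, 22.2 kcal/mol from the calculation, a distance of 0.4 kcal/mol, inside the margin.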